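Start with what sits on the reacting atoms in the drawing: `C1CC1[N+:9](=[CH2:2])[O-:4].C1COC([C:5]#[N:7])O1>>C1COC([C:5]2=[N:7][CH2:2][N:9](C3CC3)[O:4]2)O1`. Partner A is `[CH2:2]=[N+:9]([O-:4])C1CC1`, which bears C2, O4 and N9, and partner B is `[N:7]#[C:5]C1OCCO1`, which bears C5 and N7. C2 is a plain methylene end, carrying only hydrogens besides its link to N9. N9 bears the formal positive charge and a cyclopropyl group, and O4 bears the formal negative charge. In partner B, N7 is the bare end of the cyano group, while C5 is attached to a ring carbon flanked by two oxygens. That ring has five atoms. The step drawn here, read from left to right, is a 1,3-dipolar cycloaddition of a nitrone to a nitrile.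

What has to change? C2-N7 and O4-C5 form, two new bonds. C2-N9 drops to a single bond, and N7-C5 goes from a triple to a double bond. The product holds a new ring of five atoms. Does the path stop at an intermediate on the way? How far has each new bond come at the saddle point? Which partner gives up electrons?

The path has a single stage. The saddle point, with a single imaginary frequency of 448i cm-1, has 2.07 Å for C2-N7 and 1.82 Å for O4-C5 at the transition state. The finished ring has a C2-N7 distance of 1.46 Å at the product end of the path and an O4-C5 distance of 1.36 Å. By bond order is meant the Wiberg bond order in the IAO basis, by charge the IAO charge, at B3LYP-D3(BJ)/def2-SVP. The bond order of C2-N7 at the transition state, 0.39, is smaller than that of O4-C5, 0.46. Among the bonds already present, the same structure has C2-N9 with a bond order of 1.41 at the transition state, N7-C5 with a bond order of 2.40 and N9-O4 with a bond order of 1.12. The two forming bonds have made 40% of their change in bond order on average. This is a central transition state.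

Now the electrons. Partner A has given up 0.10 e of charge at the transition state, and partner B has taken up 0.10 e of charge at the transition state. Turning to the frontier orbitals, the gap from the HOMO of partner A to the LUMO of partner B at B3LYP-D3(BJ)/def2-SVP, 6.3 eV, is smaller than the gap from the HOMO of partner B to the LUMO of partner A at B3LYP-D3(BJ)/def2-SVP, 7.4 eV.

How high is the climb to this structure? Barriers are counted from the separated molecules; unless something else is named they are given in electronic energy with zero-point energy, in the gas phase, at ωB97M-V/def2-TZVP//B3LYP-D3(BJ)/def2-SVP. The calculation gives a barrier in electronic energy with zero-point energy above the separated molecules at ωB97M-V/def2-TZVP//B3LYP-D3(BJ)/def2-SVP in the gas phase that comes to 11.8 kcal/mol.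

What does it cost to bend each partner into shape, and what comes back from their contact? The 19.0 kcal/mol of electronic energy to distort partner A, the 9.2 kcal/mol of electronic energy to distort partner B and the electronic interaction energy of -22.1 kcal/mol between them add up to the barrier of 6.1 kcal/mol in electronic energy above the separated molecules at B3LYP-D3(BJ)/def2-SVP in the gas phase.

Where does the step end? The computed end point is a -26.9 kcal/mol reaction energy in electronic energy with zero-point energy between the separate, relaxed molecules of the two sides at ωB97M-V/def2-TZVP//B3LYP-D3(BJ)/def2-SVP in the gas phase.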